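`COC(=O)O[C:5]1=[C:8](C(F)(F)F)[CH2:6][N:7]=[N:4][CH2:9]1>>COC(=O)O[C:5]([C:8](C(F)(F)F)=[CH2:6])=[CH2:9].[N:7]#[N:4]`

`CC(C)[C:5]1=[C:8](C(F)(F)F)[CH2:6][N:7]=[N:4][CH2:9]1>>CC(C)[C:5]([C:8](C(F)(F)F)=[CH2:6])=[CH2:9].[N:7]#[N:4]`

The two reactions shown share their class: either one, taken from left to right as drawn, is a retro-Diels-Alder loss of dinitrogen from a 3,6-dihydropyridazine to a diene.

The methoxycarbonyloxy member and the isopropyl member share one six-membered ring with two adjacent ring nitrogen atoms and a trifluoromethyl group. In both, the ring runs through C5, C8, C6, N7, N4 and C9, with the trifluoromethyl group on C8, a double bond between C5 and C8, and a double bond between N4 and N7. The left-hand side of each reaction holds this one ring molecule. The right-hand side holds two molecules: an open-chain diene and dinitrogen, the latter built from N7 and N4. C6-N7 and C9-N4 are gone on the right-hand side, and the ring is open there. C6-C8 rises to a double bond, C5-C9 rises to a double bond, and C8-C5 drops to a single bond. N4-N7 is a triple bond on the right-hand side. The one group that is changed stands on C5: the methoxycarbonyloxy member has a methoxycarbonyloxy group there, bound through oxygen, and the isopropyl member has an isopropyl group, bound through its central carbon. C5 is thus itself an atom whose bonds change. On the left-hand side, C5 is a ring carbon next to C9, which bears N4, and next to C8, which bears C6. On the right-hand side, C5 is an inner carbon of the diene, and C9 is the methylene end beside it.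

The same structures, optimised at B3LYP-D3(BJ)/def2-SVP, are used for both kinds of energy, and the harmonic frequencies come from that level; for both members the reaction energy is taken between the separate, relaxed molecules of the two sides, right-hand side less left-hand side; two reaction energies within 1.0 kcal/mol of each other are too close to call; otherwise the more negative one is named as the lower; neither the level nor the medium changes: each number is a reaction energy at B3LYP-D3(BJ)/def2-SVP in the gas phase; in the free energies the temperature is 298.15 K and each molecule is an ideal gas at 1 atm; both reactions split one molecule into two; the entropy gained with the new free motion enters only the free energy, with a minus sign.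

The methoxycarbonyloxy member's reaction energy in electronic energy amounts to -31.0 kcal/mol, the isopropyl member's to -27.9 kcal/mol; the methoxycarbonyloxy member's reaction energy is the lower of the two, by 3.1 kcal/mol.

The reaction energies in free energy are -45.2 kcal/mol (the methoxycarbonyloxy member) and -42.1 kcal/mol (the isopropyl member), so that the methoxycarbonyloxy member lies 3.1 kcal/mol lower.

On paper, the isopropyl member's reaction forwards and the methoxycarbonyloxy member's backwards add up to an exchange, whose energy is the isopropyl member's reaction energy less the methoxycarbonyloxy member's.

The shifts from electronic energy to free energy are -14.2 kcal/mol (the methoxycarbonyloxy member) and -14.2 kcal/mol (the isopropyl member): the difference stays at +3.1 kcal/mol, the same to the tenth.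

For 315 pairs from 253 reactions of the class, signs aside, the median is 14.8 kcal/mol for a reaction energy's shift and 0.4 kcal/mol for a difference's change, and 0.8 kcal/mol bounds the change in eight pairs out of ten; a lower member can be named in electronic energy in 240 pairs: in free energy the same member is lower in 216, the other in none, and the call is too close in 24; that count includes this pair.

If a further pair from the class is to be judged, the difference in electronic energy is kept as the estimate in free energy, with 0.8 kcal/mol either way covering eight cases out of ten; in 216 of the 240 ranked pairs the lower member stays the same; single reaction energies are shifted at least twice as much, 14.8 kcal/mol against 0.4 kcal/mol in the median; agreement between the two settings is counted; the accuracy of the harmonic treatment is a separate matter.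

The rule holds exactly here: the difference is the same to the tenth at both settings; the ranking is the same both times: the methoxycarbonyloxy member lies lower in electronic energy and in free energy.

How often such an estimate holds was counted on some computed cases of the class; for further cases it may hold less often.

With the geometries unchanged, a better level, ωB97M-V/def2-TZVP, gives electronic reaction energies of -35.5 kcal/mol for the methoxycarbonyloxy member and -34.4 kcal/mol for the isopropyl member.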